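`C/[CH:8]=[CH:3]/[CH:1]=[CH2:2].N#CCOC(=O)[CH:5]=[CH2:9]>>C[C@H:8]1[CH:3]=[CH:1][CH2:2][CH2:9][C@@H:5]1C(=O)OCC#N`

`Br/[CH:8]=[CH:3]/[CH:1]=[CH2:2].N#CCOC(=O)[CH:5]=[CH2:9]>>N#CCOC(=O)[C@@H:5]1[C@@H:8](Br)[CH:3]=[CH:1][CH2:2][CH2:9]1`

As drawn, from left to right, either reaction is a Diels-Alder reaction.

The partner stays the same in both reactions: an acrylate ester with a cyanomethyl group on its oxygen. Its reacting double bond is C9-C5, where C9 is a bare methylene end and C5 carries the ester group. The cyano group keeps all its bonds. The diene keeps the same frame too: a chain of four carbons, C8, C3, C1 and C2, with double bonds C3-C8 and C2-C1, and C2 as a methylene end. For the methyl member and the bromo member alike, two new bonds form, C2-C9 and C8-C5. In the same step, C3-C8, C2-C1 and C9-C5 each drop to a single bond, and C1-C3 rises to a double bond. Nothing is cut off either molecule. The one group that changes sits on C8: a methyl group in the methyl member, a bromine atom in the bromo member. That puts it directly on a reacting carbon, one that gains a bond. Each product is a cyclohexene, with the ring C8, C3, C1, C2, C9, C5 and its double bond at C1-C3. The ester group on C5 stands on the ring carbon next to C8, which carries the methyl group or the bromine atom.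

Both kinds of energy are computed on one set of geometries, optimised at B3LYP-D3(BJ)/def2-SVP, with the harmonic frequencies from there; the zero of both barriers is the separated molecules; at 1.0 kcal/mol or less a gap counts as too close to call; the level and the medium stay the same throughout: B3LYP-D3(BJ)/def2-SVP, in the gas phase; the free energies are for 298.15 K, each molecule taken as an ideal gas at 1 atm; at the saddle point the two molecules move as one: of two molecules' translation and rotation only one molecule's is left, and the free energy counts that loss where the electronic energy does not.

In electronic energy, the methyl member has a barrier of 6.1 kcal/mol and the bromo member one of 7.8 kcal/mol; the gap is 1.7 kcal/mol, and the lower barrier is the methyl member's.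

In free energy the barrier is 22.3 kcal/mol for the methyl member and 23.5 kcal/mol for the bromo member; the gap is 1.2 kcal/mol, and the lower barrier is the methyl member's.

The change from electronic energy to free energy moves the methyl member's barrier by +16.2 kcal/mol and the bromo member's by +15.7 kcal/mol: the gap (the bromo member's barrier less the methyl member's) goes from +1.7 kcal/mol to +1.2 kcal/mol and so moves by 0.5 kcal/mol.

Over 3,505 counted pairs, made of 3,749 reactions of this class, a single barrier moves by a median of 15.0 kcal/mol, the gap of a pair by a median of 0.3 kcal/mol, signs left aside; eight of ten gaps stay within 0.7 kcal/mol; of the 2,051 pairs whose gap is called in electronic energy, the order in free energy is the same in 1,832, the reverse in 1 and too close to call in 218; the count takes in this pair too.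

As for a further pair of this class, the gap in electronic energy carries over to free energy as it is, within 0.7 kcal/mol in eight cases of ten; a barrier by itself moves by 15.0 kcal/mol in the median, at least twice as far as a gap (0.3 kcal/mol); the 0.7 kcal/mol comes from the spread of the gaps' moves and says nothing of the error of the harmonic treatment.

With 0.5 kcal/mol, the move of this pair's gap lies within the allowance of 0.7 kcal/mol; the order of the two holds, with the methyl member the lower in electronic energy as in free energy.

How often such an estimate holds was counted on some computed cases of the class; for further cases it may hold less often.

The members are compared by their exo transition states, and the endo ones are left out. Outside that comparison, on the same geometries, the more reliable ωB97M-V/def2-TZVP gives electronic barriers of 14.1 kcal/mol for the methyl member and 15.6 kcal/mol for the bromo member.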